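`[N-:8]=[N+:7]=[O:3].CC(=O)O[C:4]1=[CH:5]CCC1`

Student: when someone quotes the barrier of this cycloaddition, which number do they mean?

Start with the bonds. O3-C5 forms and N8-C4 forms, and these two new bonds join `[N-:8]=[N+:7]=[O:3]` to the ring alkene of `CC(=O)O[C:4]1=[CH:5]CCC1`. In the same step C5-C4 drops to a single bond and O3-N7 drops to a single bond, which leaves `CC(=O)O[C@:4]12CCC[C@H:5]1[O:3][N:7]=[N:8]2`. C4 is the carbon that carries the acetate oxygen, and C5 carries a hydrogen. At the transition state the reacting atoms form a ring of five atoms.

There is one saddle point, then. How high does it lie, and how does the answer depend on the kind of energy that is counted and on the method that evaluates it?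

A convention comes before any figure: unless something else is named, an energy here is an electronic energy at ωB97M-V/def2-TZVP on geometries from B3LYP-D3(BJ)/def2-SVP in the gas phase, and a barrier is counted from the separated molecules. Under that convention the calculation gives a barrier in electronic energy above the separated molecules at ωB97M-V/def2-TZVP//B3LYP-D3(BJ)/def2-SVP in the gas phase that comes to 28.0 kcal/mol.

Now go through the kinds of energy in turn. With the vibrations of the nuclei at rest included, going from electronic energy to electronic energy with zero-point energy at B3LYP-D3(BJ)/def2-SVP in the gas phase moves the barrier, counted from the separated molecules, by 0.8 kcal/mol, which counts as about the same. For the thermal correction, going from electronic energy to enthalpy at B3LYP-D3(BJ)/def2-SVP in the gas phase moves the barrier, counted from the separated molecules, by 0.1 kcal/mol, which counts as about the same. The free energy of activation is the difference in free energy between the transition state and the starting point, and it is the quantity that enters the rate constant. Going from electronic energy to free energy (harmonic, 1 atm) at B3LYP-D3(BJ)/def2-SVP in the gas phase raises the barrier, counted from the separated molecules, by 12.6 kcal/mol. For the same saddle point the calculation also yields a barrier in free energy (harmonic, 1 atm) above the separated molecules at ωB97M-V/def2-TZVP//B3LYP-D3(BJ)/def2-SVP in the gas phase that comes to 40.6 kcal/mol. What does another treatment of the soft vibrations do? The computed answer is a barrier in free energy (low modes after Grimme, 1 atm) above the separated molecules at ωB97M-V/def2-TZVP//B3LYP-D3(BJ)/def2-SVP in the gas phase that comes to 40.4 kcal/mol.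

Next keep the geometries fixed and change only the method: with the saddle point and the minima on both sides kept as optimised at B3LYP-D3(BJ)/def2-SVP, the barrier in electronic energy above the separated molecules in the gas phase comes to 23.0 kcal/mol at B3LYP-D3(BJ)/def2-SVP, 26.5 kcal/mol at B3LYP-D3(BJ)/def2-TZVP, 25.6 kcal/mol at M06-2X/6-31G(d) and 28.0 kcal/mol at ωB97M-V/def2-TZVP. Counted as a difference, set against B3LYP-D3(BJ)/def2-SVP, B3LYP-D3(BJ)/def2-TZVP//B3LYP-D3(BJ)/def2-SVP raises the barrier, counted from the separated molecules, by 3.5 kcal/mol, both in electronic energy in the gas phase. Likewise, set against B3LYP-D3(BJ)/def2-SVP, M06-2X/6-31G(d)//B3LYP-D3(BJ)/def2-SVP raises the barrier, counted from the separated molecules, by 2.7 kcal/mol, both in electronic energy in the gas phase.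

The standard state is the remaining choice, and with it the same saddle point has a barrier in free energy (harmonic, 1 M) above the separated molecules at ωB97M-V/def2-TZVP//B3LYP-D3(BJ)/def2-SVP in the gas phase that comes to 38.7 kcal/mol.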